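`[BH3-:9][NH3+:7].C1C[C:3](=[O:1])C1`

In ammonia borane, boron B9 holds three hydrogens, among them H9, and nitrogen N7 holds three hydrogens, among them H7. The two heavy atoms are joined directly, with a negative formal charge drawn on B9 and a positive one on N7. In cyclobutanone the carbonyl carbon C3 is a member of a four-membered ring, so its neighbours are two ring methylene groups and the doubly bonded oxygen O1, and O1 carries no further group. The remaining ring carbon is joined to those two methylene groups and has no bond to C3. The reaction as drawn is `[BH3-:9][NH3+:7].C1C[C:3](=[O:1])C1>>[BH2:9][NH2:7].C1C[CH:3]([OH:1])C1`. Reading across the arrow, B9 gives up H9 and N7 gives up H7. H9 arrives on C3, and H7 arrives on O1. Two bonds therefore form, H9-C3 and H7-O1, and two bonds break, B9-H9 and H7-N7. C3-O1 drops to a single bond, and C3 ends up carrying the former H9, the hydroxyl oxygen O1 and the two ring methylene groups. The ketone has thus become cyclobutanol, with its four-membered ring intact. On the other side of the arrow, B9 and N7 each keep two hydrogens, and the product `[BH2:9][NH2:7]` is drawn with no formal charges. B9-N7 is drawn as a single bond on both sides. Ammonia borane thus supplies both hydrogens, one from each of its heavy atoms, and cyclobutanone takes one at each end of its carbonyl group. These changes belong to one reaction step, and what remains to be asked is how high its barrier stands. Energies are electronic, at B3LYP-D3(BJ)/def2-SVP; the barrier is counted from the complex of the two partners; each number in a solvent rests on single points at the gas-phase geometries and is set against the gas phase; 0.5 kcal/mol or less counts as about the same. For this step the calculation finds a barrier of 14.6 kcal/mol in the gas phase. Acetonitrile raises the barrier by 3.6 kcal/mol in the conductor-like model and raises it by 5.4 kcal/mol in SMD. Toluene raises the barrier by 2.0 kcal/mol in the conductor-like model and raises it by 2.7 kcal/mol in SMD. In the conductor-like model the barrier comes out 1.6 kcal/mol higher in acetonitrile than in toluene. Charges are IAO charges. The named atoms are boron B9, nitrogen N7, the hydrogens H9 and H7 on them, the carbonyl carbon C3 and the carbonyl oxygen O1; at these atoms H7-N7 and B9-H9 break, H9-C3 and H7-O1 form, and C3-O1 drops to a single bond. Signs aside, the named atoms bear 0.11 e less charge at the transition state than at the reactant end of the path. Of every 100 steps computed alike whose named atoms bear over 0.10 e less charge, signs aside, at the transition state, acetonitrile in the conductor-like model lowers the barrier in 31, leaves it about the same in 35 and raises it in 34: this step is one of the 34 with the higher barrier; in SMD acetonitrile raises this step's barrier.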